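How far apart do the two reacting carbons stand at the transition state of the step below, and how high is its barrier?

The step is `c1cc(ccc1)-c1[c:2]c(N(C[CH:6]=[CH2:3])C(C)=O)sc1-c1nnc(S)n1N>>[c:2]12[CH2:3][CH:6]CN(C(C)=O)c1sc(-c1n(N)c(S)nn1)c2-c1ccccc1`. In kind, the step is an attack of an aryl radical on an allyl group that closes a six-membered ring.

Begin with the reactant. C2 is a carbon of the thiophene ring, carries no hydrogen and is the radical centre. One neighbour of C2 bears the phenyl group. The other neighbour bears the nitrogen, and that nitrogen also carries an acetyl group and the allyl group. The double bond of the allyl group is C6-C3, with C3 as its methylene end. The other ring carbon next to sulfur bears a triazole ring with a thiol group and an amino group.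

Now compare the product. One bond forms, C3-C2, and the new ring runs through the nitrogen and the methylene group of the allyl chain. C3-C6 turns into a single bond. Nothing breaks as drawn, and the radical centre in the product is C6.

How close do C3 and C2 come at the transition state, and what length does the allyl double bond have there? The optimised structure has a C3-C2 distance of 2.35 Å at the saddle point, against C3-C2 measuring 1.50 Å at the path's end. The neighbouring bond shows C3-C6 of length 1.32 Å at the reactant end, C3-C6 measuring 1.34 Å at the saddle point and C3-C6 measuring 1.49 Å in the path's last minimum.

Next come the energies. For all of them, energies are gas-phase free energy (low modes treated after Grimme, 1 atm and 298 K), counted from the starting minimum. The coordinates and energies rest on the neural network potential OrbMol v2.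

How high is the climb to this transition state? The calculation returns a barrier of 4.9 kcal/mol. And where does the step come to rest? The ring closure carries a -38.7 kcal/mol reaction energy, between the two end minima. The path was followed from a single initial conformer. The potential approximates ωB97M-V/def2-TZVPD.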